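Let us start with what the forecaster has on the board and what it lacks. It has the two drawn structures, `[H]/N=[C:2](/N)[O:5][C:8](=[CH2:1])C#C` and `[H]/N=C(/N)CC(=O)C#C`, the list of bonds that change, and the level and medium of the question. It has no energy, no length and no charge from any calculation.

We read the drawing ourselves. C2 bears the two nitrogens and is joined to O5. O5 is joined to C8, which bears the alkyne and the methylene end C1. In the product C2 is bonded to C1, and O5 is the oxygen of a ketone. Bond C2-C1 forms and bond C2-O5 breaks. Bond C8-O5 rises to a double bond, and bond C8-C1 drops to a single bond. The reacting atoms C2, O5, C8 and C1 make a ring of four atoms at the transition state.

From here the forecaster reasoned toward a barrier. It thought that a shift through so small a ring would be electronically unfavourable. The forecaster pictured a tight migration like an ion pair, and it reasoned that the two nitrogens would spread positive charge away from C2. It thought the other fragment would behave like an enolate, with negative charge shared between O5 and C1, and it mistakenly thought this charge would be passed on into the alkyne, which sits on the middle carbon C8 and so cannot take it up by resonance. The forecaster argued that this polarisation should make the shift cheaper than a purely covalent one, while the small ring and poor overlap would still cost energy.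

For the geometry, the forecaster expected both partial bonds to be stretched beyond ordinary single bonds. It reasoned that C2-C1 should be the longer of the two, since a carbon-carbon bond is longer by nature and since the carbon end of the enolate would engage later. On the position of the saddle point, the forecaster thought that the energy released would pull it toward the reactant side, but that the reorganisation within the ring would keep it in the middle.

Now we turn to the optimised saddle point, which has a single imaginary frequency of 665i cm-1. We take the bond that forms, and the structure shows C2-C1 measuring 2.29 Å at the transition state. The forecast of 2.15 Å for C2-C1 came out 0.14 Å too short, which counts as a hit. For the bond that breaks we find C2-O5 measuring 2.05 Å. On this length, the forecast of 1.95 Å for C2-O5 came out 0.10 Å too short, which counts as a hit.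

How far along are these bonds? A word on definitions: charges are IAO charges and bond orders are Wiberg bond orders in the IAO basis, at B3LYP-D3(BJ)/def2-SVP. The analysis assigns a bond order of 0.27 for C2-C1 at the transition state and a bond order of 0.28 for C2-O5. In terms of progress, C2-C1 has covered 27% of the way to its product bond order, and C2-O5 has covered 71% of the way to its product bond order. Over the pair, the two forming and breaking bonds have made 49% of their change in bond order on average. The blind forecast that the transition state would be central holds: the saddle point is central.

That leaves the height of the climb, and we need a convention: what follows is electronic energy at ωB97M-V/def2-TZVP on geometries from B3LYP-D3(BJ)/def2-SVP in the gas phase wherever nothing else is named, with each barrier counted from the minimum at the reactant end of the path. The step itself comes with a -11.1 kcal/mol reaction energy in electronic energy between the minima at the two ends of the path at ωB97M-V/def2-TZVP//B3LYP-D3(BJ)/def2-SVP in the gas phase. With another functional we get a barrier of 65.1 kcal/mol in electronic energy above the minimum at the reactant end of the path at M06-2X/def2-TZVP//B3LYP-D3(BJ)/def2-SVP in the gas phase. At the reference level the calculation gives a barrier of 61.8 kcal/mol in electronic energy above the minimum at the reactant end of the path at ωB97M-V/def2-TZVP//B3LYP-D3(BJ)/def2-SVP in the gas phase. As for the barrier, the blind forecast of 38.0 kcal/mol for the barrier in electronic energy above the minimum at the reactant end of the path at ωB97M-V/def2-TZVP//B3LYP-D3(BJ)/def2-SVP in the gas phase came out 23.8 kcal/mol too low.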